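Reading the drawn structures, left to right: `C[Si](C)(C)C/[C:1](=[N:4]\C)[C:2](C)=[N+:9]=[N-:6]>>C[Si](C)(C)C[c:1]1[n:4](C)[n:6][n:9][c:2]1C`. C1 carries a trimethylsilylmethyl group, with the silicon one methylene away from the carbon. N4, double-bonded to C1, carries a methyl group. C2, next to C1, carries a methyl group and the diazo unit: N9 is bonded to C2 with a formal positive charge, and N6 stands at the open end with a formal negative charge.

As drawn, from left to right, this step is a ring closure of an alpha-diazoimine to a 1,2,3-triazole.

The one new bond is N4-N6, and it closes the ring. N4-C1 and C2-N9 drop to single bonds, and C1-C2 gains double-bond character. The product as drawn has a five-membered ring holding three nitrogens in a row, with all three substituents still in place.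

The saddle point and the minima on both sides were optimised at B3LYP-D3(BJ)/def2-SVP, and every other level here is a single point on those geometries. How high is the saddle point at the geometry's own level? What does each other level give for this same saddle point? And how far does each one shift?

A note for later: what follows is electronic energy at B3LYP-D3(BJ)/def2-SVP in the gas phase wherever nothing else is named, with each barrier counted from the reactant at its lowest located minimum. For this step the calculation finds a barrier of 8.6 kcal/mol in electronic energy above the reactant at its lowest located minimum at B3LYP-D3(BJ)/def2-SVP in the gas phase. Swapping the basis set comes next, and this single point carries a barrier of 9.1 kcal/mol in electronic energy above the reactant at its lowest located minimum at B3LYP-D3(BJ)/def2-TZVP//B3LYP-D3(BJ)/def2-SVP in the gas phase. Then a different functional on that same basis set: the saddle point comes out with a barrier of 9.0 kcal/mol in electronic energy above the reactant at its lowest located minimum at ωB97M-V/def2-TZVP//B3LYP-D3(BJ)/def2-SVP in the gas phase.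

Now the two ends of the step, the open chain and the ring. What separates them at each level? The geometry's own level has a reaction energy in electronic energy between the separate, relaxed molecules of the two sides at B3LYP-D3(BJ)/def2-SVP in the gas phase that comes to -24.6 kcal/mol. With the basis set swapped, the step carries a reaction energy in electronic energy between the separate, relaxed molecules of the two sides at B3LYP-D3(BJ)/def2-TZVP//B3LYP-D3(BJ)/def2-SVP in the gas phase that comes to -22.8 kcal/mol. With the functional swapped as well, the calculation has a reaction energy in electronic energy between the separate, relaxed molecules of the two sides at ωB97M-V/def2-TZVP//B3LYP-D3(BJ)/def2-SVP in the gas phase that comes to -29.9 kcal/mol.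

Last come the shifts of the barrier against the geometry's own level, in the same order. For the basis set swap alone, in electronic energy in the gas phase, the change from B3LYP-D3(BJ)/def2-SVP to B3LYP-D3(BJ)/def2-TZVP//B3LYP-D3(BJ)/def2-SVP moves the barrier, counted from the reactant at its lowest located minimum, by 0.6 kcal/mol, which counts as about the same. With the functional swapped as well, in electronic energy in the gas phase, the change from B3LYP-D3(BJ)/def2-SVP to ωB97M-V/def2-TZVP//B3LYP-D3(BJ)/def2-SVP moves the barrier, counted from the reactant at its lowest located minimum, by 0.4 kcal/mol, which counts as about the same.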